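In `O=[C:4]1[O:7][CH2:8][C@@H:6]1c1ccoc1>>O=[C:4]=[CH:6]c1ccoc1.[O:7]=[CH2:8]`, the bonds to be broken are C6-C8 and O7-C4, and the bonds to be made double are C6-C4 and C8-O7. The step drawn here, read from left to right, is a [2+2] cycloreversion of a beta-lactone to a ketene and a carbonyl compound.

The reactant is a four-membered ring of C4, O7, C8 and C6, and all four of its ring bonds are among those that change. C4 is the carbonyl carbon of the lactone: it bears a doubly bonded oxygen outside the ring and is joined to O7 and to C6. O7 is the ring oxygen, held between C4 and C8. C8 is a methylene carbon with two hydrogens, linking O7 to C6. C6 bears one hydrogen and a furan ring and is the stereocentre of the molecule. The furan ring, of four carbons and one oxygen, is attached to C6 through a carbon that has no bond to the furan oxygen, and it is drawn alike on both sides of the reaction.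

C6-C8 breaks and O7-C4 breaks, so the ring comes apart into two fragments, one holding C4 and C6, the other holding O7 and C8. No pair of atoms becomes bonded that was not bonded in the reactant. C6-C4 rises to a double bond, and C8-O7 rises to a double bond. The fragment holding C4 is the ketene `O=[C:4]=[CH:6]c1ccoc1`: C4 now carries two double bonds, one to its oxygen and one to C6, and C6 bears its hydrogen and the furan ring, with the stereocentre gone. The other fragment is formaldehyde, `[CH2:8]=[O:7]`, in which C8 keeps its two hydrogens and O7 bears the double bond to C8.

Geometries from B3LYP-D3(BJ)/def2-SVP; on them electronic energies in the gas phase, barriers from the reactant at its lowest located minimum. 57.3 kcal/mol at B3LYP-D3(BJ)/def2-SVP, 55.0 kcal/mol at B3LYP-D3(BJ)/def2-TZVP: this step's barrier moves by -2.3 kcal/mol between the two. The 164 steps of its class computed alike show -2.8 kcal/mol in the median for that change, eight of ten between -3.6 kcal/mol and -2.3 kcal/mol: this step lies at the upper edge of that span. Add the class's median to a barrier at B3LYP-D3(BJ)/def2-SVP: in eight of ten or more of these steps the sum lay within 0.8 kcal/mol of the barrier at B3LYP-D3(BJ)/def2-TZVP; on a next step of the class allow for as much. For this step the sum is 54.5 kcal/mol and the barrier at B3LYP-D3(BJ)/def2-TZVP 55.0 kcal/mol: 0.5 kcal/mol apart, within the allowance; with nothing added the two barriers lie 2.3 kcal/mol apart; this step is itself among the 164 steps counted. B3LYP-D3(BJ)/def2-TZVP puts this step's barrier too low: on the same geometries ωB97M-V/def2-TZVP gives 62.6 kcal/mol.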